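Let us begin at the board with what hangs on each reacting atom. The three-nitrogen chain of `CCOC(=O)[N-:1]/[N+:8](C)=[N:4]/C` has the ethyl ester group on N1, which also carries the formal negative charge; the central N8 bears a methyl group and the formal positive charge, and N4 at the other terminus bears a methyl group of its own. The partner `[CH:6]#[C:3]Cl` has two carbons: C3 bears the chlorine and C6 bears the hydrogen. So each terminus of the chain meets a differently substituted carbon. Written out with labels, the step as drawn is `CCOC(=O)[N-:1]/[N+:8](C)=[N:4]/C.Cl[C:3]#[CH:6]>>CCOC(=O)[N:1]1[N:8](C)[N:4](C)[C:3](Cl)=[CH:6]1`. As drawn, from left to right, this step is a 1,3-dipolar cycloaddition of an azimine to an alkyne.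

Now we read the drawing bond by bond. N4-C3 forms, and N1-C6 forms: the carbon with the chlorine ends up joined to the nitrogen with the methyl group, and the carbon with the hydrogen to the nitrogen with the ester group. N4-N8 drops to a single bond, and C3-C6, drawn triple on the left, stands double on the right. N1, N8, N4, C3 and C6 make up the new ring, with the ester group on N1 and the chlorine on C3. The ring in the product holds five atoms. The formal charges of the left side are gone on the right side.

Two conventions go on the board now. For the path, what follows is electronic energy at B3LYP-D3(BJ)/def2-SVP in the gas phase wherever nothing else is named, with each barrier counted from the complex of the two partners. For the bonds, the bond orders are of Wiberg's kind, in the IAO basis.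

We set off from the reactant end. Where on the path does the transition state lie? The transition state lies at 38% of the stretch of the path in which the bonds change. The bonds to look at there are N4-C3 and N1-C6: 38% into the stretch of the path in which the bonds change, the electronic energy at B3LYP-D3(BJ)/def2-SVP in the gas phase stands at 13.0 kcal/mol above the complex of the two partners; N4-C3 is 2.17 Å long (bond order 0.31), N1-C6 is 2.19 Å long (0.29). How high is the climb to this saddle point? The calculation gives a 13.0 kcal/mol barrier in electronic energy above the complex of the two partners at B3LYP-D3(BJ)/def2-SVP in the gas phase. Beside it stands a 15.8 kcal/mol barrier in electronic energy above the complex of the two partners at ωB97M-V/def2-TZVP//B3LYP-D3(BJ)/def2-SVP in the gas phase. How far have the two forming bonds come by then? The two forming bonds have made 28% of their change in bond order at the transition state, on average: by that measure (under 40% early, over 60% late) it is early; where it lies on the way, in per cent of the stretch, is another measure.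

From the saddle point we keep our eyes on N4 and N1, the two nitrogens that take on carbon partners. Do N1-C6 and N4-C3 change together, or one after the other? Along the path N1-C6 and N4-C3 change together. Where does each reach the midpoint of its change? N4-C3 reaches half of its change at 55% of the stretch of the path in which the bonds change, and N1-C6 reaches half of its change at 55% of that stretch. The path has a single stage.

Next we read N4-C3 and N1-C6 once more: 99% into the stretch of the path in which the bonds change, the electronic energy at B3LYP-D3(BJ)/def2-SVP in the gas phase stands at 40.7 kcal/mol below the complex of the two partners; N4-C3 is 1.46 Å long (bond order 1.05), N1-C6 is 1.54 Å long (0.93). The point at 99% of that stretch is not the path's end: its energy stands 13.1 kcal/mol above the minimum at the product end of the path. The step as a whole has a reaction energy in electronic energy between the minima at the two ends of the path at B3LYP-D3(BJ)/def2-SVP in the gas phase that comes to -53.8 kcal/mol.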